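The case under discussion is the step `CC(C)[C:9]1([N+:2](C)(C)[O-:7])CC[CH2:5]1>>CC(C)[C:9]1=[CH:5]CC1.C[N:2](C)[OH:7]`. As drawn, the reactant has a four-membered carbocycle. C9 is a ring carbon that carries two substituents outside the ring: an isopropyl group and the formally positive N2, which itself bears two methyl groups and the formally negative O7. Next to C9 in the ring stands C5, a methylene carbon, and one of its two hydrogens is H5. Comparing the two sides of the equation, C5-H5 and C9-N2 break, H5-O7 forms, and C5-C9 rises to a double bond. The ring stays in the product and keeps the isopropyl group on C9, while N2 leaves with its two methyl groups and with O7, which now bears the former H5. The step drawn here, read from left to right, is a Cope elimination. The saddle point and the minima on both sides were optimised at B3LYP-D3(BJ)/def2-SVP; each other level named below is a single point on those geometries.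

Two questions stay open. How high is the barrier of this step, and how far does that number differ from one level to the next? And what energy separates the two sides of the equation, level by level? Unless something else is named, barriers are counted from the reactant at its lowest located minimum and given in electronic energy, in the gas phase, at B3LYP-D3(BJ)/def2-SVP.

Five other levels are on hand, taken here one functional after another. The level whose name stands closest to that of the geometry's own level opens the series. In the calculation, with B3LYP-D3(BJ)/def2-SVP as the reference, B3LYP/6-31G(d)//B3LYP-D3(BJ)/def2-SVP gives a barrier, counted from the reactant at its lowest located minimum, that is 1.2 kcal/mol higher, in electronic energy in the gas phase. The next two levels share one functional and differ in basis set. For the first of this pair, with B3LYP-D3(BJ)/def2-SVP as the reference, M06-2X/6-311+G(d,p)//B3LYP-D3(BJ)/def2-SVP gives a barrier, counted from the reactant at its lowest located minimum, that is 10.6 kcal/mol higher, in electronic energy in the gas phase. For its second member, with B3LYP-D3(BJ)/def2-SVP as the reference, M06-2X/def2-TZVP//B3LYP-D3(BJ)/def2-SVP gives a barrier, counted from the reactant at its lowest located minimum, that is 11.0 kcal/mol higher, in electronic energy in the gas phase. Two levels remain, each with a functional of its own. For the first of these, with B3LYP-D3(BJ)/def2-SVP as the reference, ωB97M-V/def2-TZVP//B3LYP-D3(BJ)/def2-SVP gives a barrier, counted from the reactant at its lowest located minimum, that is 10.0 kcal/mol higher, in electronic energy in the gas phase. For the last, with B3LYP-D3(BJ)/def2-SVP as the reference, ωB97X-D/def2-SVP//B3LYP-D3(BJ)/def2-SVP gives a barrier, counted from the reactant at its lowest located minimum, that is 5.1 kcal/mol higher, in electronic energy in the gas phase.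

Those are differences, and the barriers themselves are still to come, in the same order of levels, opening with the reference. With the saddle point and the minima on both sides kept as optimised at B3LYP-D3(BJ)/def2-SVP, the barrier in electronic energy above the reactant at its lowest located minimum in the gas phase comes to 17.9 kcal/mol at B3LYP-D3(BJ)/def2-SVP, 19.1 kcal/mol at B3LYP/6-31G(d), 28.5 kcal/mol at M06-2X/6-311+G(d,p), 28.9 kcal/mol at M06-2X/def2-TZVP, 27.9 kcal/mol at ωB97M-V/def2-TZVP and 23.0 kcal/mol at ωB97X-D/def2-SVP.

The reaction energies are a separate matter, taken in the same order. The calculation opens with a 5.5 kcal/mol reaction energy at B3LYP-D3(BJ)/def2-SVP in the gas phase, in electronic energy, between the separate, relaxed molecules of the two sides. Next comes a -3.2 kcal/mol reaction energy at B3LYP/6-31G(d)//B3LYP-D3(BJ)/def2-SVP in the gas phase, in electronic energy, between the separate, relaxed molecules of the two sides. The pair of levels that share a functional opens with a 6.4 kcal/mol reaction energy at M06-2X/6-311+G(d,p)//B3LYP-D3(BJ)/def2-SVP in the gas phase, in electronic energy, between the separate, relaxed molecules of the two sides, and its second member has a 5.8 kcal/mol reaction energy at M06-2X/def2-TZVP//B3LYP-D3(BJ)/def2-SVP in the gas phase, in electronic energy, between the separate, relaxed molecules of the two sides. The two remaining levels give a 5.8 kcal/mol reaction energy at ωB97M-V/def2-TZVP//B3LYP-D3(BJ)/def2-SVP in the gas phase, in electronic energy, between the separate, relaxed molecules of the two sides and a 7.3 kcal/mol reaction energy at ωB97X-D/def2-SVP//B3LYP-D3(BJ)/def2-SVP in the gas phase, in electronic energy, between the separate, relaxed molecules of the two sides.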